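Where does the saddle point of this step stand between its two ends, and how high does it lie? The reaction as drawn is `c1cc[c:5]([O:1][C:4](C2CC2)=[S:9])cc1>>c1cc[c:5]([S:9][C:4](C2CC2)=[O:1])cc1`. As drawn, from left to right, this step is a 1,3 shift of an aryl group from oxygen to sulfur in O-aryl thiono compounds.

On the left, the ring carbon C5 is bonded to O1, O1 is bonded to C4, and C4 carries a cyclopropyl ring and a double bond to S9. On the right, C5 is bonded to S9, while C4 keeps its cyclopropyl ring and has its double bond to O1. Reading across the drawing, C5-S9 forms and C5-O1 breaks, while O1-C4 rises to a double bond and C4-S9 drops to a single bond. The phenyl ring carries no other group, and the three atoms O1, C4 and S9 link the two positions that C5 occupies. Three questions are open from the drawing alone. How long are the two bonds at C5 at the saddle point? Has one of them come further than the other? What becomes of the charge on O1 and S9?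

Take the lengths. The optimised structure has C5-S9 at 2.29 Å and C5-O1 at 1.88 Å at the transition state. For scale, the calculation has C5-O1 measuring 1.39 Å at the reactant end of the path and C5-S9 measuring 1.78 Å at the product end of the path.

Bond orders place both bonds on one scale. By bond order is meant the Wiberg bond order in the IAO basis, by charge the IAO charge, at B3LYP-D3(BJ)/def2-SVP. The saddle point carries a C5-S9 bond order of 0.54 at the transition state and a C5-O1 bond order of 0.43. C5-S9 stands at 52% of its change in bond order, and C5-O1 stands at 55% of its change in bond order. At the transition state, C5-O1 and C5-S9 are about equally far along. The atom between O1 and S9 stands with an O1-C4 bond order of 1.47 at the transition state and a C4-S9 bond order of 1.33.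

What motion carries the structure across the saddle point? The calculation finds a single imaginary frequency of 572i cm-1. Of the stretching of the two forming and breaking bonds in the imaginary mode, C5-O1 makes up 72%.

Does charge gather on either end of the linking unit? On oxygen, the charge passes from -0.28 e on O1 at the reactant end of the path to -0.36 e on O1 at the transition state. On sulfur, it passes from -0.18 e on S9 at the reactant end of the path to -0.07 e on S9 at the transition state.

As for the place of this structure on the path, this is a central transition state, and the path has a single stage.

That leaves the height. Unless something else is named, an energy here is an electronic energy at ωB97M-V/def2-TZVP on geometries from B3LYP-D3(BJ)/def2-SVP in the gas phase and a barrier is counted from the reactant at its lowest located minimum. One set of structures, the saddle point and the minima on both sides as optimised at B3LYP-D3(BJ)/def2-SVP, gives a barrier in electronic energy above the reactant at its lowest located minimum in the gas phase of 42.4 kcal/mol at B3LYP-D3(BJ)/def2-SVP, 42.2 kcal/mol at B3LYP/6-31G(d), 40.1 kcal/mol at B3LYP-D3(BJ)/def2-TZVP, 41.1 kcal/mol at PBE0-D3(BJ)/def2-TZVP and 44.1 kcal/mol at ωB97M-V/def2-TZVP. Does a surrounding continuum move that barrier? Going from the gas phase to the SMD (solvation model based on density) continuum model of acetonitrile at B3LYP-D3(BJ)/def2-SVP, in electronic energy, moves the barrier, counted from the reactant at its lowest located minimum, by 0.1 kcal/mol: the two values count as about the same.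

Where does the step end? The calculation closes it with a reaction energy of -11.7 kcal/mol at ωB97M-V/def2-TZVP//B3LYP-D3(BJ)/def2-SVP in the gas phase, in electronic energy, between the reactant and the product, each at its lowest located minimum.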